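The forecaster could see the two drawn structures, the list of bonds that change, and the method to be used. It could see no energy, no distance and no bond order from the calculation.

The reactant is `[H]/[N:5]=[C:7](/C)[C:9](C)(C)[C:6](N)=O` and the product is `C[C:7]([NH:5][C:6](N)=O)=[C:9](C)C`. In the reactant the carbonyl carbon C6 sits on C9, which also carries two methyl groups and C7. In the product C6 sits on the nitrogen N5. C6-C9 breaks and N5-C6 forms. N5-C7 drops to a single bond, and C7-C9 rises to a double bond. The four reacting atoms N5, C7, C9 and C6 make a four-membered ring at the transition state.

The forecaster reasoned that a carbonyl carbon should migrate more easily than a plain alkyl group, because it could accept the nitrogen lone pair while the departing bond fed electrons into the new alkene. It also expected the small ring to cost energy, and it thought that the carbon-carbon single bond to be broken was a strong one. The forecaster judged that the amino group on C6 would make this carbon less ready to take the nitrogen, which should add to the barrier. The methyl groups on C9 and C7 were expected to help the cleavage and to support the new double bond. With one strong bond lost and one strong bond made in balance, the forecaster pictured a central transition state, and it expected both changing bonds to lie between their bonded and non-bonded values.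

Now the geometry of the saddle point, where the calculation gives 2.08 Å for N5-C6 and 2.24 Å for C6-C9 at the transition state. For what comes next, by bond order is meant the Wiberg bond order in the IAO basis, by charge the IAO charge, at B3LYP-D3(BJ)/def2-SVP on the data set's geometries. The calculation gives a bond order of 0.29 for N5-C6 at the transition state and a bond order of 0.25 for C6-C9. On the share of its change that each bond shows: N5-C6 has made 26% of its change in bond order, and C6-C9 has made 74% of its change in bond order. On the pair of them: the two forming and breaking bonds have made 50% of their change in bond order on average. The other two bonds of the ring show a bond order of 1.25 for C7-C9 and a bond order of 1.21 for N5-C7.

Next the question of height. For the energies, energies are given in electronic energy at B3LYP-D3/TZVP in the gas phase, unless something else is named, and a barrier is counted from the reactant as the data set optimised it on its own. The energies are the RGD1 data set's own, at B3LYP-D3/TZVP; the set assigned the saddle point to this reaction with a trained classifier and reports no path followed from it at a DFT level; bond orders and charges are ours, at B3LYP-D3(BJ)/def2-SVP on the data set's geometries. The calculation gives a barrier in electronic energy at B3LYP-D3/TZVP in the gas phase (above the reactant as the data set optimised it on its own) that comes to 77.7 kcal/mol. Between the two sides it gives a reaction energy of -0.3 kcal/mol in electronic energy at B3LYP-D3/TZVP in the gas phase (between the molecules of the two sides, each as the data set optimised it on its own). For the way back it gives a 78.0 kcal/mol reverse barrier in electronic energy at B3LYP-D3/TZVP in the gas phase (above the product as the data set optimised it on its own).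

That leaves the verdicts, item by item. On the barrier: the blind forecast of 38.0 kcal/mol for the barrier in electronic energy at B3LYP-D3/TZVP in the gas phase (above the reactant as the data set optimised it on its own) was 39.7 kcal/mol too low. On the new bond to nitrogen: the blind forecast of 1.90 Å for N5-C6 at the transition state was 0.18 Å too short. On the breaking bond: the forecast of 2.10 Å for C6-C9 was 0.14 Å too short, which counts as a hit. On the position of the saddle point: the blind forecast that the transition state would be central holds: the saddle point is central.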